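`CCC[C:6]#[N+:7][S-:1].C1COC([C:2]#[N:4])O1`

Look at what stays the same in both reactions. One partner is the same molecule each time, `CCC[C:6]#[N+:7][S-:1]`, with a propyl chain on C6, C6 bound to N7, and N7 bound to S1. The other partner brings a triple bond between C2 and N4. Here is one of the two reactions as drawn, `CCC[C:6]#[N+:7][S-:1].C1COC([C:2]#[N:4])O1>>CCC[c:6]1[n:7][s:1][c:2](C2OCCO2)[n:4]1`, and you can read the bookkeeping straight off it: C6-N4 forms, S1-C2 forms, and a ring closes through C6, N7, S1, C2 and N4. You will find the same bookkeeping in the second reaction.

What is different? Only the group on C2. In the reaction you just saw it is the 1,3-dioxolan-2-yl group, and in the second reaction the partner is `FC(F)(F)[C:2]#[N:4]`, with the trifluoromethyl group in that position. Notice where that puts the change: directly on a reacting atom, at one end of S1-C2.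

So what do you want to know? How high is the barrier in each member? How long is S1-C2 at the transition state, right beside the group, and how long is C6-N4, across the forming ring? How evenly do the two bonds form? Where does each step end?

A word on how to read the energies: unless the sentence names something else, read every energy as electronic energy at ωB97M-V/def2-TZVP on geometries from B3LYP-D3(BJ)/def2-SVP in the gas phase and every barrier as measured from the separated molecules. Take the barrier. In the calculation, from the 1,3-dioxolan-2-yl member to the trifluoromethyl member the barrier in electronic energy above the separated molecules at ωB97M-V/def2-TZVP//B3LYP-D3(BJ)/def2-SVP in the gas phase goes down by 3.9 kcal/mol, from 4.3 kcal/mol to 0.4 kcal/mol.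

Where on the path do the two saddle points sit? The transition state is early in both members.

Now open the two transition states, beginning at the changed carbon. The optimised structures have C6-N4 at 2.18 Å and S1-C2 at 2.51 Å at the transition state of the 1,3-dioxolan-2-yl member, and C6-N4 at 2.23 Å and S1-C2 at 2.48 Å at the transition state of the trifluoromethyl member. One definition for what comes next: by bond order is meant the Wiberg bond order in the IAO basis, at B3LYP-D3(BJ)/def2-SVP. How do the members compare at S1-C2, and in how far their two bonds have come? The two members are about the same in the S1-C2 distance and the mean share of their change in bond order that the two forming bonds have made, all at the transition state.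

Now the other new bond. What about C6-N4? C6-N4 at the transition state of the trifluoromethyl member, 2.23 Å, is longer than that bond at the transition state of the 1,3-dioxolan-2-yl member, 2.18 Å.

How evenly do the two bonds form? Each member has a single number for that. The synchronicity at the transition state of the 1,3-dioxolan-2-yl member, 0.89, is larger than that at the transition state of the trifluoromethyl member, 0.82.

And where does each step end, once the ring is closed? The reaction energy in electronic energy between the separate, relaxed molecules of the two sides at ωB97M-V/def2-TZVP//B3LYP-D3(BJ)/def2-SVP in the gas phase for the 1,3-dioxolan-2-yl member, -58.8 kcal/mol, is higher than that for the trifluoromethyl member, -64.4 kcal/mol.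

One more look at the two barriers closes the case. The barrier in electronic energy above the separated molecules at B3LYP-D3(BJ)/def2-SVP in the gas phase for the 1,3-dioxolan-2-yl member, 0.4 kcal/mol, is higher than that for the trifluoromethyl member, -2.6 kcal/mol.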